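`[F:8][C:1][F:4].CC(C)(C1OCCO1)[C:3]#[CH:5]`

The bonds to be made are C1-C5 and C1-C3, and none has to be broken outright in the reaction `[F:8][C:1][F:4].CC(C)(C1OCCO1)[C:3]#[CH:5]>>CC(C)(C1OCCO1)[C:3]1=[CH:5][C@:1]1([F:8])[F:4]`. The step drawn here, read from left to right, is an addition of a singlet carbene to an alkyne (a cyclopropene forms). The carbene is difluorocarbene, `[F:8][C:1][F:4]`: its carbon, C1, bears F8 and F4 and has no other bond. The alkyne, `[CH:5]#[C:3]C(C)(C)C1OCCO1`, is terminal, and its triple bond joins C5 and C3. Besides that triple bond, C5 carries one hydrogen. C3 carries a quaternary carbon, which in turn holds two methyl groups and the acetal carbon of a five-membered dioxolane ring. That ring consists of the acetal carbon, two oxygen atoms bonded to it, and two methylene carbons linking the oxygen atoms to each other; the acetal carbon also bears one hydrogen. The oxygen atoms are thus two bonds away from the quaternary carbon and three from C3. Both new bonds start from C1, which reaches the two ends of the triple bond. C5-C3 drops to a double bond in the same step. No bond of the side chain changes, and the hydrogen on C5 stays in place. The product, `CC(C)([C:3]1=[CH:5][C:1]1([F:8])[F:4])C1OCCO1`, is a cyclopropene whose new three-membered carbon ring contains a double bond. C1 is now a ring carbon bearing both fluorine atoms, C5 bears its hydrogen, and C3 bears the quaternary carbon. Geometries from B3LYP-D3(BJ)/def2-SVP; on them electronic energies in the gas phase, barriers from the separated molecules. This step's barrier is 5.3 kcal/mol at B3LYP-D3(BJ)/def2-SVP and 12.1 kcal/mol at ωB97M-V/def2-TZVP: it moves by +6.8 kcal/mol. The class's own record, 46 steps computed alike: a median move of +6.7 kcal/mol, eight of ten from +5.7 kcal/mol to +7.3 kcal/mol: this step lies inside that span. Add the class's median to a barrier at B3LYP-D3(BJ)/def2-SVP: in eight of ten or more of these steps the sum lay within 1.0 kcal/mol of the barrier at ωB97M-V/def2-TZVP; on a next step of the class allow for as much. This step's own sum, 12.0 kcal/mol, misses its barrier at ωB97M-V/def2-TZVP by 0.1 kcal/mol: within the allowance; without the median added the miss is 6.8 kcal/mol; this step is one of the 46 steps counted.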